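Notes to self on the two ways the hydroxyl group can move in `C/[N:7]=[N:8]/[C:3](=O)[OH:1]`. Start with what is drawn. N7 carries the methyl group and is doubly bonded to N8. N8 is attached to C3, the carbon of the acid group, and C3 holds a carbonyl oxygen plus the hydroxyl oxygen O1. O1 keeps its hydrogen on both routes.

The fork. On path 2, written `C/[N:7]=[N:8]/[C:3](=O)[OH:1]>>C[N:7]([N:8]=[C:3]=O)[OH:1]`, O1-C3 breaks and N7-O1 forms. The product `C[N:7]([OH:1])[N:8]=[C:3]=O` is an open chain in which the methyl group and the hydroxyl group both sit on N7. On path 1, written `C/[N:7]=[N:8]/[C:3](=O)[OH:1]>>C[N:7]1[N:8]([OH:1])[C:3]1=O`, C3-O1 breaks, O1-N8 forms and C3-N7 forms. Its product `CN1C(=O)N1O` is a three-membered ring made of two nitrogens and the carbonyl carbon. At either transition state the reacting atoms form a ring of four atoms.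

What would one say from the structures alone? The forecaster reasoned that path 2 keeps its bookkeeping simple and ends in a relaxed open chain. It expected a large barrier there all the same, since the four-membered arrangement should align its orbitals poorly. For path 1 the forecaster argued that the transition state would have to pay for the small ring and for pyramidalising both nitrogens. It also thought, mistakenly, that the oxygen would be moving to a nitrogen whose lone pair is already in use for the new ring bond; in fact the oxygen moves to N8, and the new ring bond forms at N7. The forecaster expected that path 2 would have the lower barrier, with a definite gap between the two.

Convention for everything below: energies are given in electronic energy at ωB97M-V/def2-TZVP//B3LYP-D3(BJ)/def2-SVP in the gas phase, unless something else is named, and a barrier is counted from the minimum at the reactant end of the path. On which barrier is which, the blind forecast that path 2 would have the lower barrier holds: the barrier in electronic energy above the minimum at the reactant end of the path at ωB97M-V/def2-TZVP//B3LYP-D3(BJ)/def2-SVP in the gas phase on path 2, 72.4 kcal/mol, is lower than that on path 1, 91.7 kcal/mol. The size of the separation comes next. The blind forecast of 15.0 kcal/mol for the gap by which path 2 would lie below the other, both barriers taken in electronic energy above the minimum at the reactant end of the path at ωB97M-V/def2-TZVP//B3LYP-D3(BJ)/def2-SVP in the gas phase, came out 4.3 kcal/mol too small. Stated directly, the barrier in electronic energy above the minimum at the reactant end of the path at ωB97M-V/def2-TZVP//B3LYP-D3(BJ)/def2-SVP in the gas phase of path 2 lies 19.3 kcal/mol below that of path 1. By the computed barriers, path 2 is favoured over path 1, of the paths computed. The product sides differ too: the reaction energy in electronic energy between the minima at the two ends of the path at ωB97M-V/def2-TZVP//B3LYP-D3(BJ)/def2-SVP in the gas phase on path 2, 37.8 kcal/mol, is lower than that on path 1, 61.4 kcal/mol.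

Now what sets the two saddle points apart. For the bond changes, bond orders are Wiberg bond orders in the IAO basis, at B3LYP-D3(BJ)/def2-SVP. Path 2 to begin with: N7-O1 has made 57% of its change in bond order at the transition state of path 2, and O1-C3 has made 52% of its change in bond order. In the optimised structure N7-O1 and O1-C3 are about equally far along at the transition state of path 2, and the transition state of path 2 is central. Turning to path 1, C3-N7 has made 78% of its change in bond order at the transition state of path 1, O1-N8 has made 50% of its change in bond order, and C3-O1 has made 66% of its change in bond order. Of the two new bonds, C3-N7 is further along than O1-N8 at the transition state of path 1. Averaged over the set, the three forming and breaking bonds have made 65% of their change in bond order on average at the transition state of path 1, and the transition state of path 1 is late. One more thing worth keeping for later is how evenly the changes run: the synchronicity at the transition state of path 1, 0.89, is smaller than that at the transition state of path 2, 0.96.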